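`C[N:4]([SiH3:3])[C:8](OCc1ccccc1)=[O:1]`

Si3-O1 to make and Si3-N4 to break: that is the job in `C[N:4]([SiH3:3])[C:8](OCc1ccccc1)=[O:1]>>C/[N:4]=[C:8](\OCc1ccccc1)[O:1][SiH3:3]`. The step drawn here, read from left to right, is a 1,3-shift of a silyl group from nitrogen to oxygen. One molecule goes in and one comes out, with the same atoms on both sides. The reactant is a benzyl carbamate. N4 carries three groups: a methyl group, the silyl group through Si3, and the carbonyl carbon C8. Si3 carries three hydrogens besides N4. C8 has three partners: N4, the carbonyl oxygen O1 through a double bond, and the benzyloxy oxygen, which bears no label. That oxygen leads through a methylene carbon to a six-membered phenyl ring. N4 has no hydrogen on it. The four reacting atoms make a chain as drawn: Si3 on N4, N4 on C8, C8 on O1, with the silyl group at one end and O1 at the other. Si3 and O1 share no bond in the reactant. Si3-N4 breaks and Si3-O1 forms. Two bonds inside the chain change as well: N4-C8 rises to a double bond, and C8-O1 drops to a single bond. The methyl group stays on N4 and the benzyloxy group stays on C8, and neither of those bonds is among the ones that change. New in the product are the double bond between N4 and C8 and the silyl group on O1, so that N4 now bears the methyl group and C8, and O1 links C8 to Si3. Barriers from the reactant at its lowest located minimum, in electronic energy, in the gas phase, on geometries optimised at B3LYP-D3(BJ)/def2-SVP. This step's barrier is 20.3 kcal/mol at B3LYP-D3(BJ)/def2-SVP and 19.4 kcal/mol at B3LYP-D3(BJ)/def2-TZVP: it moves by -0.9 kcal/mol. The 77 steps of its class computed alike show -0.5 kcal/mol in the median for that change, eight of ten between -0.9 kcal/mol and -0.1 kcal/mol: this step lies at the lower edge of that span. Add the class's median to a barrier at B3LYP-D3(BJ)/def2-SVP: in eight of ten or more of these steps the sum lay within 0.4 kcal/mol of the barrier at B3LYP-D3(BJ)/def2-TZVP; on a next step of the class allow for as much. Tried on this step: 19.8 kcal/mol expected, 19.4 kcal/mol found at B3LYP-D3(BJ)/def2-TZVP: off by 0.4 kcal/mol, inside the allowance.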